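`CC(C)(C)[S@@:4](=[O:2])[S:1][CH:6]1CCCC1`

Bonds first: H6-O2 has to form, H6-C6 has to break and S1-S4 has to break, in `CC(C)(C)[S@@:4](=[O:2])[S:1][CH:6]1CCCC1>>CC(C)(C)[S:4][OH:2].C1CC[C:6](=[S:1])C1`. As drawn, from left to right, this step is a syn elimination of a thiosulfinate over five centres, giving a thiocarbonyl compound and a sulfenic acid.

I take the reactant apart. S4 carries the tert-butyl group, O2 and S1. S1 links S4 to C6. C6 carries H6 and belongs to a carbon ring. That ring has five members, and it stays intact on both sides of the arrow. H6 has to leave C6 and end up on O2. S1-S4 is lost, and two molecules come apart: `CC(C)(C)[S:4][OH:2]` and `[S:1]=[C:6]1CCCC1`. C6-S1 rises to a double bond. S4-O2 drops to a single bond. In the transition state the reacting atoms form a ring of five atoms. I walk round it: H6, O2, S4, S1, C6, and back to H6.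

Those are my atoms to watch. Three things are still open for me: the place of the transition state, the height of the climb, and the timing of the hydrogen transfer. I fix my terms now. Energies are given in electronic energy at B3LYP-D3(BJ)/def2-SVP in the gas phase and a barrier is counted from the minimum at the reactant end of the path, unless something else is named. The bond orders are of Wiberg's kind, in the IAO basis and the charges are IAO charges.

I start along the path and keep my eyes on H6, C6 and S1: the point at 26% of the stretch of the path in which the bonds change has an electronic energy at B3LYP-D3(BJ)/def2-SVP in the gas phase of 8.0 kcal/mol above the minimum at the reactant end of the path, with 1.63 Å for H6-O2 (bond order 0.13), 1.12 Å for H6-C6 (0.79), 2.49 Å for S1-S4 (0.62).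

Where does the transition state lie? The transition state comes at 51% of the stretch of the path in which the bonds change. What do H6-O2, H6-C6 and S1-S4 look like there? The point at 51% of the stretch of the path in which the bonds change has an electronic energy at B3LYP-D3(BJ)/def2-SVP in the gas phase of 15.8 kcal/mol above the minimum at the reactant end of the path, with 1.23 Å for H6-O2 (bond order 0.46), 1.36 Å for H6-C6 (0.42), 2.61 Å for S1-S4 (0.40). In the calculation the climb to the transition state comes out as a 15.8 kcal/mol barrier in electronic energy above the minimum at the reactant end of the path at B3LYP-D3(BJ)/def2-SVP in the gas phase. Right beside it I set a 26.7 kcal/mol barrier in electronic energy above the minimum at the reactant end of the path at ωB97M-V/def2-TZVP//B3LYP-D3(BJ)/def2-SVP in the gas phase.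

Now the timing. Do H6-C6 and H6-O2 change one after the other, or as a pair? Along the path H6-C6 and H6-O2 change together. How far along is each of them at the transition state? H6-C6 and H6-O2 are about equally far along at the transition state. And how far have all three forming and breaking bonds come there? Early or late is judged here by the bond orders: on average the three forming and breaking bonds have come 52% of their way at the transition state (early under 40%, late over 60%), which makes it central; the place on the way, in per cent of the stretch, is a second measure. The path runs in one stage.

I move on past the transition state and turn to H6, O2 and S1 once more: the point at 75% of the stretch of the path in which the bonds change has an electronic energy at B3LYP-D3(BJ)/def2-SVP in the gas phase of 8.4 kcal/mol above the minimum at the reactant end of the path, with 1.00 Å for H6-O2 (bond order 0.77), 1.84 Å for H6-C6 (0.09), 2.74 Å for S1-S4 (0.18). The path goes on beyond the point at 75% of that stretch: the energy there is still 4.8 kcal/mol above the minimum at the product end of the path. The calculation gives a reaction energy that comes to 3.6 kcal/mol in electronic energy between the minima at the two ends of the path at B3LYP-D3(BJ)/def2-SVP in the gas phase.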